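`Cl[C:6]#[N+:2][O-:8].c1coc([C:3]#[N:5])n1`

Student: How should I read the barrier of this step, and what margin do I keep for a further reaction of its class?

Tutor: The bonds change in a ring of five reacting atoms at the saddle point, C6, N2, O8, C3 and N5, and the reaction that holds this ring is `Cl[C:6]#[N+:2][O-:8].c1coc([C:3]#[N:5])n1>>Cl[c:6]1[n:2][o:8][c:3](-c2ncco2)[n:5]1`. The step drawn here, read from left to right, is a 1,3-dipolar cycloaddition of a nitrile oxide to a nitrile.

Let us take the two molecules one at a time. The molecule `[O-:8][N+:2]#[C:6]Cl` is a short chain. Chlorine sits on C6, C6 is joined to N2 by a triple bond, and N2 is joined to O8 by a single bond. N2 carries the formal positive charge and O8 the formal negative charge. C6 has chlorine as its one substituent, and O8 is bonded to N2 alone.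

The molecule `[N:5]#[C:3]c1ncco1` is an oxazole: a five-membered ring of three carbons, one oxygen and one nitrogen. The ring carbon between that oxygen and that nitrogen carries a cyano group. C3 is the cyano carbon, bonded to the ring, and N5 is the cyano nitrogen, at the end of the triple bond. The oxazole ring holds no labelled atom, and none of its bonds stands among those that change.

Now to the changes. Two bonds form. C6-N5 forms between the chlorine-bearing carbon and the cyano nitrogen. O8-C3 forms between the oxygen and the cyano carbon. With the product drawn in alternating bonds, C6-N2 drops to a double bond, and N5-C3 drops to a double bond. N2-O8 is drawn as a single bond on both sides.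

The product `Cl[c:6]1[n:2][o:8][c:3](-c2ncco2)[n:5]1` has a new five-membered ring of two carbons, two nitrogens and one oxygen, with chlorine on C6, the oxazole ring on C3, and no formal charges.

Counted from the separated molecules; in this class two molecules meet at the saddle point; all at B3LYP-D3(BJ)/def2-SVP, geometries and harmonic frequencies too, as ideal gases at 298.15 K and 1 atm each. Added here are the changes in zero-point energy and thermal enthalpy and the entropy term, which is minus the temperature times the change in entropy. In electronic energy 7.5 kcal/mol, in free energy 20.6 kcal/mol: this reaction's correction comes to +13.1 kcal/mol. By itself the entropy term is +13.3 kcal/mol: two molecules that moved freely are one unit at the saddle point, and that motion is now vibration. 56 reactions counted for the class: a median correction of +12.7 kcal/mol, four in five between +11.7 kcal/mol and +13.6 kcal/mol; here it lies inside that range. Among these reactions a correction of +12.7 kcal/mol brought the electronic barrier to the one in free energy, within a margin of 1.0 kcal/mol, in at least four cases in five. Here: 7.5 kcal/mol plus 12.7 kcal/mol makes 20.2 kcal/mol, against 20.6 kcal/mol computed: 0.4 kcal/mol apart, inside the margin.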